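`Cl/[CH:6]=[CH:5]/[CH:7]=[CH2:4].c1cc(C[CH:3]=[O:1])ccn1`

I start with what is drawn. Chlorine sits on C6, at one end of a four-carbon chain. The other end, C4, is a bare methylene. C5 and C7 stand between them. On the other molecule, the aldehyde carbon C3 carries a methylene linker to a pyridine ring. O1 is the aldehyde oxygen.

I write the step out: `Cl/[CH:6]=[CH:5]/[CH:7]=[CH2:4].c1cc(C[CH:3]=[O:1])ccn1>>Cl[C@H:6]1[CH:5]=[CH:7][CH2:4][O:1][C@@H:3]1Cc1ccncc1`.

The step drawn here, read from left to right, is a hetero-Diels-Alder reaction of a diene with a heterodienophile.

I commit to the bond changes. Two bonds form: C6-C3 and C4-O1. C5-C7 rises to a double bond. C6-C5 and C7-C4 each drop to a single bond. C3-O1 drops to a single bond. The product ring holds six atoms, with O1 among them. The transition state has a ring of six reacting atoms and is exo.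

Before any number, I take the forecaster's reasoning. The forecaster reasoned that the unactivated carbonyl would be a poor partner without a Lewis acid. It thought the chlorine on C6 would mildly deactivate the diene. The forecaster assumed the diene would pay for reaching the planar cis conformation. It reasoned that two pi bonds would be traded for two sigma bonds. The forecaster expected the lost carbonyl pi bond to cost more than a lost alkene pi bond. It expected the step to run clearly downhill all the same.

Now I need a number. Energies are given in electronic energy at ωB97M-V/def2-TZVP//B3LYP-D3(BJ)/def2-SVP in the gas phase and a barrier is counted from the separated molecules, unless something else is named.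

The calculation gives a barrier that comes to 23.6 kcal/mol in electronic energy above the separated molecules at ωB97M-V/def2-TZVP//B3LYP-D3(BJ)/def2-SVP in the gas phase.

The blind forecast of 30.0 kcal/mol for the barrier in electronic energy above the separated molecules at ωB97M-V/def2-TZVP//B3LYP-D3(BJ)/def2-SVP in the gas phase proved 6.4 kcal/mol too high.

Zero-point energy is my next stop, and I write down a barrier that comes to 26.1 kcal/mol in electronic energy with zero-point energy above the separated molecules at ωB97M-V/def2-TZVP//B3LYP-D3(BJ)/def2-SVP in the gas phase.

The enthalpy of activation is the heat content of the saddle point minus that of the separated molecules, with vibrations and thermal motion included. For this quantity I note a barrier that comes to 25.0 kcal/mol in enthalpy above the separated molecules at ωB97M-V/def2-TZVP//B3LYP-D3(BJ)/def2-SVP in the gas phase.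

Then I move on to free energy and reach a barrier that comes to 40.2 kcal/mol in free energy (harmonic, 1 atm) above the separated molecules at ωB97M-V/def2-TZVP//B3LYP-D3(BJ)/def2-SVP in the gas phase.

The low modes get their turn in a barrier that comes to 40.8 kcal/mol in free energy (low modes after Grimme, 1 atm) above the separated molecules at ωB97M-V/def2-TZVP//B3LYP-D3(BJ)/def2-SVP in the gas phase.

I change the standard state and arrive at a barrier that comes to 38.3 kcal/mol in free energy (harmonic, 1 M) above the separated molecules at ωB97M-V/def2-TZVP//B3LYP-D3(BJ)/def2-SVP in the gas phase.

Both changes at once give a barrier that comes to 38.9 kcal/mol in free energy (low modes after Grimme, 1 M) above the separated molecules at ωB97M-V/def2-TZVP//B3LYP-D3(BJ)/def2-SVP in the gas phase.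

Now I keep the geometries and change the level. With the saddle point and the minima on both sides kept as optimised at B3LYP-D3(BJ)/def2-SVP, the barrier in electronic energy above the separated molecules in the gas phase comes to 16.9 kcal/mol at B3LYP-D3(BJ)/def2-SVP, 23.7 kcal/mol at M06-2X/def2-TZVP, 19.3 kcal/mol at PBE0-D3(BJ)/def2-TZVP and 23.6 kcal/mol at ωB97M-V/def2-TZVP.

I read the shifts one at a time. With B3LYP-D3(BJ)/def2-SVP as the reference, M06-2X/def2-TZVP//B3LYP-D3(BJ)/def2-SVP gives a barrier, counted from the separated molecules, that is 6.8 kcal/mol higher, in electronic energy in the gas phase.

Then the second one. With B3LYP-D3(BJ)/def2-SVP as the reference, PBE0-D3(BJ)/def2-TZVP//B3LYP-D3(BJ)/def2-SVP gives a barrier, counted from the separated molecules, that is 2.4 kcal/mol higher, in electronic energy in the gas phase.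

Continuum solvent comes last, one pair of models at a time. Going from the gas phase to a conductor-like polarizable continuum model of toluene at B3LYP-D3(BJ)/def2-SVP, in electronic energy, raises the barrier, counted from the separated molecules, by 1.8 kcal/mol, and going from the gas phase to the SMD (solvation model based on density) continuum model of toluene at B3LYP-D3(BJ)/def2-SVP, in electronic energy, raises the barrier, counted from the separated molecules, by 1.8 kcal/mol.

Now the other pair. Going from the gas phase to a conductor-like polarizable continuum model of acetonitrile at B3LYP-D3(BJ)/def2-SVP, in electronic energy, raises the barrier, counted from the separated molecules, by 3.4 kcal/mol, and going from the gas phase to the SMD (solvation model based on density) continuum model of acetonitrile at B3LYP-D3(BJ)/def2-SVP, in electronic energy, raises the barrier, counted from the separated molecules, by 3.3 kcal/mol.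

Where does the step lead? The path ends with a reaction energy that comes to -27.2 kcal/mol in electronic energy between the minima at the two ends of the path at ωB97M-V/def2-TZVP//B3LYP-D3(BJ)/def2-SVP in the gas phase.

I also note a reaction energy that comes to -24.5 kcal/mol in electronic energy between the minima at the two ends of the path at B3LYP-D3(BJ)/def2-SVP in the gas phase.

The two sides show a reaction energy that comes to -30.7 kcal/mol in electronic energy between the separate, relaxed molecules of the two sides at ωB97M-V/def2-TZVP//B3LYP-D3(BJ)/def2-SVP in the gas phase.

The blind forecast of -18.0 kcal/mol for the reaction energy in electronic energy between the separate, relaxed molecules of the two sides at ωB97M-V/def2-TZVP//B3LYP-D3(BJ)/def2-SVP in the gas phase proved 12.7 kcal/mol too high.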